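`CC(=O)O/[CH:3]=[CH:9]/[CH:7]=[CH2:8].C[N:4]=[O:2]`

Two bonds have to be made in this step, C3-N4 and C8-O2, and none has to be broken outright. The diene `[CH2:8]=[CH:7]/[CH:9]=[CH:3]/OC(C)=O` carries an acetoxy group on C3 and ends in the methylene carbon C8; its partner is `C[N:4]=[O:2]`, whose nitrogen N4 bears a methyl group and is doubly bonded to O2. In the labelled reaction `CC(=O)O/[CH:3]=[CH:9]/[CH:7]=[CH2:8].C[N:4]=[O:2]>>CC(=O)O[C@H:3]1[CH:9]=[CH:7][CH2:8][O:2][N:4]1C` the carbon chain runs C3, C9, C7, C8. C3-C9 drops to a single bond and C7-C8 drops to a single bond. C9-C7 rises to a double bond, and N4-O2 drops to a single bond. The product `CC(=O)O[C@H]1C=CCON1C` is a six-membered heterocycle in which nitrogen sits next to the carbon that holds the acetoxy group.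

At the saddle point the reacting atoms form a ring of six atoms, and its shape is endo. The saddle point and the minima on both sides were optimised at B3LYP-D3(BJ)/def2-SVP in the gas phase; the other levels considered are single points on those structures.

What this case can show is limited to one matter. How high is the barrier at the level that gave the structures, and how far does the value depend on the level at which the energy is evaluated? What does the dispersion term contribute? A convention is needed before any energy is quoted: unless something else is named, an energy here is an electronic energy at B3LYP-D3(BJ)/def2-SVP in the gas phase, and a barrier is counted from the separated molecules.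

The shifts are taken up ahead of the barriers. For the dispersion correction the analysis is direct: at B3LYP-D3(BJ)/def2-SVP, in electronic energy, the D3(BJ) dispersion term lowers the barrier, counted from the separated molecules, by 6.9 kcal/mol. For the second change of level, set against B3LYP-D3(BJ)/def2-SVP, ωB97M-V/def2-TZVP//B3LYP-D3(BJ)/def2-SVP raises the barrier, counted from the separated molecules, by 8.8 kcal/mol, both in electronic energy in the gas phase.

The barriers themselves can then be set side by side for this one saddle point: keeping the structures of the saddle point and of the minima on both sides as B3LYP-D3(BJ)/def2-SVP gave them, the barrier in electronic energy above the separated molecules in the gas phase is 2.9 kcal/mol at B3LYP-D3(BJ)/def2-SVP, 9.8 kcal/mol at B3LYP/def2-SVP and 11.8 kcal/mol at ωB97M-V/def2-TZVP.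

The reaction energies are a separate matter. How much energy separates the two sides of the step? At the level of the structures, the calculation gives a -38.0 kcal/mol reaction energy in electronic energy between the separate, relaxed molecules of the two sides at B3LYP-D3(BJ)/def2-SVP in the gas phase. With the dispersion term left out, one obtains a -31.4 kcal/mol reaction energy in electronic energy between the separate, relaxed molecules of the two sides at B3LYP/def2-SVP//B3LYP-D3(BJ)/def2-SVP in the gas phase. The third evaluation yields a -38.2 kcal/mol reaction energy in electronic energy between the separate, relaxed molecules of the two sides at ωB97M-V/def2-TZVP//B3LYP-D3(BJ)/def2-SVP in the gas phase.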